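Look at the reacting atoms in `FC(F)(F)[C:8]1=[C:7](C(F)(F)F)[C@:3]2(c3ccc(Br)cc3)O[C@H:5]1[CH:4]=[CH:2]2>>FC(F)(F)[c:8]1[c:7](C(F)(F)F)[c:3](-c2ccc(Br)cc2)o[cH:5]1.[CH:2]#[CH:4]` and ask what sits on them and next to them. C3 carries a para-bromophenyl group, while C5, C2 and C4 carry one hydrogen each, and C7 and C8, the neighbours of C3 and C5, each carry a trifluoromethyl group.

The step drawn here, read from left to right, is a retro-Diels-Alder loss of an alkyne from a 7-oxanorbornadiene to a furan.

What do you have on the left? One molecule, a bicycle: a six-membered carbon ring spanned by a single oxygen bridge. That ring holds two double bonds, C7-C8 and C4-C2, and the bridging oxygen joins C3 to C5.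

And on the right? Two molecules. One is the furan, a five-membered ring of four carbons and one oxygen. In it, C3 and C5 are the two carbons bonded to the ring oxygen, and C7 and C8 lie between them. The other molecule is acetylene, made of C2, C4 and their two hydrogens.

Which bonds are gone? C3-C2 breaks and C5-C4 breaks, and these two bonds are all that tie the C2 and C4 unit to the rest of the bicycle. Which bonds are new? Drawn with its double bonds written out, the furan shows you that C3-C7 rises to a double bond and C8-C5 rises to a double bond, while C7-C8 drops to a single bond. In acetylene, C4-C2 rises to a triple bond.

Each reaction energy is taken between the separate, relaxed molecules of the two sides; the energies are electronic, in the gas phase; the geometries come from B3LYP-D3(BJ)/def2-SVP and stay the same at both levels.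

This step's reaction energy is 11.9 kcal/mol at B3LYP-D3(BJ)/def2-SVP and 7.0 kcal/mol at B3LYP-D3(BJ)/def2-TZVP: the reaction energy shifts by -4.9 kcal/mol.

Within the class, over 242 counted steps, the shift has its median at -4.5 kcal/mol; -6.1 kcal/mol to -3.8 kcal/mol holds eight of ten; this step, one of those counted, lies inside that span.

With a further step of this class in hand, take 4.5 kcal/mol off the value at B3LYP-D3(BJ)/def2-SVP, and the result estimates its reaction energy at B3LYP-D3(BJ)/def2-TZVP; the margin is 1.6 kcal/mol (how far the span above reaches from its median); the margin tells how well the one level can stand in for the other in this class, not how accurate either is.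

Applied to this step, the rule turns 11.9 kcal/mol into 7.4 kcal/mol (less 4.5 kcal/mol); the calculation at B3LYP-D3(BJ)/def2-TZVP has 7.0 kcal/mol, 0.4 kcal/mol away, inside the margin. This step's reaction energy is better taken from ωB97M-V/def2-TZVP, which on the same geometries gives +14.4 kcal/mol.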